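What barrier does the step `O[CH:6]=[CH2:2].C[NH:1][CH3:5]>>O[CH2:6][CH3:2].C[N:1]=[CH2:5]` have at each of two levels of theory, how does it stand among the steps of its class, and what allowance does that give for a next step of the class? A hydroxyl group sits on C6 of vinyl alcohol, `[CH2:2]=[CH:6]O`, and C6 is doubly bonded to the methylene end C2; in dimethylamine, `C[NH:1][CH3:5]`, N1 bears H1, a methyl group and the methyl carbon C5, which carries H5. In this step, as in every member of its class, two carbon-hydrogen bonds form, a carbon-hydrogen bond breaks, a hydrogen-nitrogen bond breaks, a carbon-nitrogen single bond becomes a double bond and a carbon-carbon double bond becomes a single bond; the members are steps that start from two molecules, all from a public data set and recomputed here. Membership goes by the changing bonds and by which of them share an atom, not by what else the molecules bear; the largest member has 10 non-hydrogen atoms. Dimethylamine hands two hydrogens to vinyl alcohol, one from each of two neighbouring atoms. H5 passes from the methyl carbon C5 to the hydroxyl-bearing carbon C6: C5-H5 breaks and C6-H5 forms. H1 passes from nitrogen to the methylene end: N1-H1 breaks and C2-H1 forms. C5-N1 rises to a double bond and C6-C2 drops to a single bond. At the saddle point C5, N1, C6, C2 and the two travelling hydrogens form a ring of six atoms. The products are ethanol, `[CH3:2][CH2:6]O`, whose C2 is now a methyl carbon and whose C6 carries the hydroxyl group and two hydrogens, and an imine, `[CH2:5]=[N:1]C`, whose N1 bears the methyl group and no hydrogen. The geometries come from B3LYP-D3(BJ)/def2-SVP; the barriers, electronic energies in the gas phase, count from the separated molecules. This step's barrier reads 44.6 kcal/mol at B3LYP/def2-SVP and 39.7 kcal/mol at B3LYP-D3(BJ)/def2-SVP, a move by -4.9 kcal/mol. Of its class 62 steps are computed alike: for them that move has a median of -5.6 kcal/mol, and eight of ten lie between -6.9 kcal/mol and -4.6 kcal/mol: this step lies inside that span. Take the barrier at B3LYP/def2-SVP of a next step computed alike and add the median of its class; the barrier at B3LYP-D3(BJ)/def2-SVP should lie within 1.3 kcal/mol of that: the sum lay that near in eight of ten or more of the steps counted. Taken as it is, this step's barrier at B3LYP/def2-SVP misses the one at B3LYP-D3(BJ)/def2-SVP by 4.9 kcal/mol; once the median is added the distance is 0.7 kcal/mol (the sum: 39.0 kcal/mol): within the allowance. This step is itself among the 62 steps counted.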